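`C/[CH:2]=[N+:1](/C)[O-:4].C[C:6]#[C:9]c1ccccn1`

On the left stand two small molecules. In the nitrone, C2 carries a methyl group and one hydrogen and is drawn double-bonded to N1. N1 carries the formal positive charge, a second methyl group and O4, the oxygen with the formal negative charge. In the alkyne, C6 and C9 are joined by the triple bond. C6 carries a methyl group, and C9 carries a pyridine ring, attached through the ring carbon next to the ring nitrogen.

Drawn as a whole, the reaction is `C/[CH:2]=[N+:1](/C)[O-:4].C[C:6]#[C:9]c1ccccn1>>C[C@H:2]1[N:1](C)[O:4][C:9](c2ccccn2)=[C:6]1C`.

The step drawn here, read from left to right, is a 1,3-dipolar cycloaddition of a nitrone to an alkyne.

The drawing names two new bonds: C2-C6 forms and O4-C9 forms. In the same step, C2-N1 drops to a single bond, and C6-C9, drawn triple on the left, is drawn double on the right. The formal charges on N1 and O4 are gone on the right. The product as drawn holds a new ring of five atoms. That ring runs from C2 through N1, O4, C9 and C6 and back to C2. The methyl groups stay on C2, N1 and C6, and the pyridine ring stays on C9. C2, with its hydrogen and its methyl group, is drawn as a stereocentre. What the drawing leaves open is the energy along the way and the sequence of the two new bonds.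

What follows is electronic energy at B3LYP-D3(BJ)/def2-SVP in the gas phase, with each barrier counted from the complex of the two partners, wherever nothing else is named. Bond orders are Wiberg bond orders in the IAO basis. The two distances to watch are C2-C6 and O4-C9. 1% of the way along the stretch of the path in which the bonds change, the electronic energy at B3LYP-D3(BJ)/def2-SVP in the gas phase lies 10.2 kcal/mol above the complex of the two partners; C2-C6 measures 2.64 Å (bond order 0.06), O4-C9 measures 2.57 Å (0.05).

Where on the path does the transition state lie? The transition state is reached at 37% of the stretch of the path in which the bonds change.

How high is it? The calculation finds a barrier that comes to 19.2 kcal/mol in electronic energy above the complex of the two partners at B3LYP-D3(BJ)/def2-SVP in the gas phase, set beside a barrier that comes to 22.2 kcal/mol in electronic energy above the complex of the two partners at ωB97M-V/def2-TZVP//B3LYP-D3(BJ)/def2-SVP in the gas phase.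

What state are the two forming bonds in at that saddle point? At the transition state the two forming bonds stand, on average, at 32% of their change in bond order; under 40% counts as early and over 60% as late, so it is early; the per cent of the stretch measures something else, the place on the way.

Do C2-C6 and O4-C9 change together or one after the other? Along the path C2-C6 changes before O4-C9. On the computed path, C2-C6 has made half of its change by 43% of the stretch of the path in which the bonds change, and O4-C9 has made half of its change by 63% of that stretch. The path runs in one stage.

Back to the lengths of C2-C6 and O4-C9. 97% of the way along the stretch of the path in which the bonds change, the electronic energy at B3LYP-D3(BJ)/def2-SVP in the gas phase lies 20.0 kcal/mol below the complex of the two partners; C2-C6 measures 1.54 Å (bond order 0.95), O4-C9 measures 1.49 Å (0.92).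

At 97% of that stretch the path is not yet at its end: the energy there lies 20.7 kcal/mol above the minimum at the product end of the path. The calculation gives a reaction energy of -40.7 kcal/mol in electronic energy between the minima at the two ends of the path at B3LYP-D3(BJ)/def2-SVP in the gas phase.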